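Read as drawn, `CC(C)(C)[C:2]1=[CH:9][CH2:7][O:8][S@:3](=O)[CH2:1]1>>CC(C)(C)[C:2]([CH:9]=[CH2:7])=[CH2:1].O=[S:3]=[O:8]` puts a tert-butyl group on C2, a ring carbon joined by a double bond to C9 and by a single bond to C1. As drawn, from left to right, this step is a retro-hetero-Diels-Alder loss of sulfur dioxide from a sultine to a diene. The sultine `CC(C)(C)[C:2]1=[CH:9][CH2:7][O:8][S@:3](=O)[CH2:1]1` is a ring of six atoms, running C2, C9, C7, O8, S3, C1 and back to C2. C9 bears one hydrogen and is the other end of the ring's carbon-carbon double bond. C7 is a methylene group between C9 and O8, and C1 is a methylene group between C2 and S3. The tert-butyl group is the one substituent on the ring carbons, and it stands directly next to both C1 and C9. The sulfur atom S3 is a stereocentre; it is bonded to O8 and C1 in the ring and carries a doubly bonded oxygen outside it. Two bonds of the ring break: C1-S3, between a methylene carbon and sulfur, and C7-O8, between a methylene carbon and oxygen. These two breaks separate S3 and O8 from the carbons as one unit, with the S3-O8 link intact, and leave C1, C2, C9 and C7 as an open chain. C1-C2 rises to a double bond, and C9-C7 rises to a double bond. C2-C9 drops to a single bond. O8-S3 rises to a double bond, which gives `O=[S:3]=[O:8]`, with S3 bearing two doubly bonded oxygens and no carbon. The diene `[CH2:7]=[CH:9][C:2](=[CH2:1])C(C)(C)C` has methylene ends at C1 and C7. On geometries from B3LYP-D3(BJ)/def2-SVP throughout: electronic energies in the gas phase, with barriers from the reactant at its lowest located minimum. This step's barrier is 25.4 kcal/mol at M06-2X/def2-TZVP and 24.6 kcal/mol at ωB97M-V/def2-TZVP: it moves by -0.8 kcal/mol. The class's own record, 78 steps computed alike: a median move of -0.1 kcal/mol, eight of ten from -0.9 kcal/mol to +0.5 kcal/mol: this step lies inside that span. A small median move, -0.1 kcal/mol: on a next step of this class computed alike allow for 0.8 kcal/mol around the barrier at M06-2X/def2-TZVP with the median added: so near the sum came to the barrier at ωB97M-V/def2-TZVP in eight of ten or more of these steps. Held against this step: the sum, 25.3 kcal/mol, lies 0.7 kcal/mol from the barrier at ωB97M-V/def2-TZVP, 24.6 kcal/mol: inside the allowance.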